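`CCC[N:4]([C:3](C)=[O:6])[Si:7](C)(C)C>>CCC/[N:4]=[C:3](\C)[O:6][Si:7](C)(C)C`

`C[C:3](=[O:6])[N:4](c1ccncc1)[Si:7](C)(C)C>>C/[C:3]([O:6][Si:7](C)(C)C)=[N:4]\c1ccncc1`

Each of the two reactions drawn here, read from left to right, is a 1,3-shift of a silyl group from nitrogen to oxygen.

The single change between the two structures is the group on N4: a propyl group in the propyl member, a 4-pyridyl group in the 4-pyridyl member. Each reactant is an acetamide whose nitrogen, N4, bears a trimethylsilyl group through Si7; C3 carries a methyl group, a double bond to O6 and a single bond to N4, and N4 has no hydrogen. In both members Si7-O6 forms and Si7-N4 breaks, while N4-C3 rises to a double bond and C3-O6 drops to a single bond. The varied group is bonded directly to N4, an atom that loses its bond to silicon. In the propyl member it is attached through the methylene end of an open chain of three carbons; in the 4-pyridyl member it is attached through the ring carbon opposite the nitrogen of a six-membered ring. No bond inside either group changes as drawn. Each product is a silyl imidate: O6 bears the trimethylsilyl group, C3 keeps its methyl group, and N4 keeps the varied group.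

One set of geometries, from B3LYP-D3(BJ)/def2-SVP, serves both kinds of energy, and the harmonic frequencies come from there too; all barriers here come from one level, B3LYP-D3(BJ)/def2-SVP, in the gas phase; two barriers that lie 1.0 kcal/mol or less apart count as too close to call; a barrier means, for both members, the height above the reactant at its lowest located minimum; a zero-point-corrected energy holds the electronic energy and the zero-point energy of the harmonic vibrations. In electronic energy the barrier is 18.0 kcal/mol for the propyl member and 16.7 kcal/mol for the 4-pyridyl member, a gap of 1.3 kcal/mol with the 4-pyridyl member as the lower. The barriers in the zero-point-corrected energy are 17.2 kcal/mol for the propyl member and 16.5 kcal/mol for the 4-pyridyl member: 0.7 kcal/mol apart, and so too close to call. Going from electronic energy to the zero-point-corrected energy, the barrier of the propyl member moves by -0.8 kcal/mol, that of the 4-pyridyl member by -0.2 kcal/mol; the gap between the two, counted as the 4-pyridyl member's barrier less the propyl member's, changes from -1.3 kcal/mol to -0.7 kcal/mol, by 0.6 kcal/mol. Across 244 counted pairs of 171 reactions in this class, 0.5 kcal/mol is the median size of a barrier's move and 0.2 kcal/mol that of a gap's; eight of ten gaps move by 0.3 kcal/mol or less; 162 of the pairs have a gap that is called in electronic energy: in the zero-point-corrected energy the order is kept in 151 of these, turned round in none and too close to call in 11; this pair is among those counted. If a further pair of this class is in question, the gap in the zero-point-corrected energy is usually found within 0.3 kcal/mol of the gap in electronic energy; a barrier by itself moves by 0.5 kcal/mol in the median, at least twice as far as a gap (0.2 kcal/mol); these numbers leave aside how near the harmonic treatment comes to the truth. This pair's gap moves by 0.6 kcal/mol, beyond the 0.3 kcal/mol that eight of ten keep; and the order that is called in electronic energy cannot be called in the zero-point-corrected energy.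

How often such an estimate holds was counted on some computed cases of the class; for further cases it may hold less often.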